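A: Look at the groups in `c1coc([C@H:5]([C:1]#[CH:4])[O:6][CH:3]=[CH2:8])n1>>c1coc([CH:5]=[C:1]=[CH:4][CH2:8][CH:3]=[O:6])n1`: C5 carries a hydrogen, the oxazole ring at its carbon between nitrogen and oxygen, the terminal alkyne through C1, and O6, and O6 in turn carries the vinyl group, C3 and C8.

B: So the alkyne and the vinyl group both hang from C5, one directly and one through O6. What lies between their ends?

A: Walk along the chain: C4, C1, C5, O6, C3, C8. The two end carbons are C4, with its one hydrogen, and C8, the methylene end of the vinyl group. At the transition state these six reacting atoms form a ring.

B: And on the product side?

A: The product has an aldehyde at C3 and O6, an allene running through C5, C1 and C4, and the methylene carbon C8 joining the two. C5 still carries the oxazole ring and its hydrogen, but O6 is no longer bonded to it.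

B: So the new carbon-carbon bond joins the two ends of the chain, and the oxygen comes off C5?

A: Yes: C8-C4 forms and O6-C5 breaks. The oxazole ring has no atom among the six, and no hydrogen changes its carbon.

B: C5 is a stereocentre as drawn. What is it in the product?

A: A carbon of the allene, with its double bond to C1.

B: How high is the saddle point of this step?

A: Energies are electronic, at B3LYP-D3(BJ)/def2-SVP; the barrier is counted from the minimum at the reactant end of the path; each number in a solvent rests on single points at the gas-phase geometries and is set against the gas phase; 0.5 kcal/mol or less counts as about the same.

B: The calculation gives a barrier of 22.2 kcal/mol in the gas phase for this rearrangement.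

A: In the conductor-like model acetonitrile lowers the barrier by 0.5 kcal/mol and toluene lowers it by 0.3 kcal/mol: both count as about the same as in the gas phase.

B: In SMD acetonitrile lowers the barrier by 0.9 kcal/mol and toluene lowers it by 0.9 kcal/mol.

A: Between the conductor-like model and SMD the barrier differs most for toluene: by 0.6 kcal/mol, SMD's being the lower.

B: The charges are IAO charges.

A: The labelled atoms are the alkyne carbons C1 and C4, the ring-bearing carbon C5, the oxygen O6 and the vinyl carbons C3 and C8; C8-C4 forms, O6-C5 breaks, C3-O6 rises to a double bond, C5-C1 rises to a double bond, C8-C3 drops to a single bond and C1-C4 drops to a double bond.

B: Signs aside, the labelled atoms bear about as much charge at the transition state as at the reactant end of the path.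

A: Of every 100 steps computed alike whose labelled atoms bear about as much charge, signs aside, at the transition state, acetonitrile in the conductor-like model lowers the barrier in 55, leaves it about the same in 33 and raises it in 12: this step is one of the 33 with about the same barrier; in SMD acetonitrile lowers this step's barrier. On the same geometries the more reliable ωB97M-V/def2-TZVP gives this step a gas-phase barrier of 29.2 kcal/mol.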